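How much the exchange of bonds would pay was the forecaster's opening thought on seeing the two structures. The step is drawn as `C[S:5][O:8][C@H:3](c1cccc(C#N)c1)[C:1]#[CH:9]>>C[S@:5]([CH:9]=[C:1]=[CH:3]c1cccc(C#N)c1)=[O:8]`. The step drawn here, read from left to right, is a [2,3]-sigmatropic rearrangement of a propargylic sulfenate to an allenyl sulfoxide.

In the reactant, S5 carries a methyl group and is bound to O8. O8 is bound to C3, and C3 also carries C1 and the aryl ring with its meta cyano group. C1 is joined to the terminal carbon C9 by a triple bond. In the product, S5 is bound to C9 and doubly to O8, and C9, C1 and C3 form the allene, with the aryl ring still on C3. C9-S5 forms and C3-O8 breaks. C1-C3 rises to a double bond, and so does O8-S5. C9-C1, a triple bond in the reactant, is a double bond in the product. At the transition state the reacting atoms form a ring of five atoms.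

The forecaster reasoned that the step would trade a weak sulfur-oxygen single bond and a carbon-oxygen bond for a strong sulfinyl group and a carbon-sulfur bond. It also reasoned that the aryl ring would conjugate with the new allene. The forecaster concluded that so strongly downhill a step should pass through an early transition state. The forecaster argued that large, soft sulfur should start bonding to C9 at long range, so the forming bond should remain well beyond its final length. The carbon-oxygen bond was expected to stretch only moderately. The forecaster thought the aryl group on C3 would help by stabilising positive character there, and it judged that the meta cyano group would blunt that help. The forecaster expected the cyclic arrangement to cost some conformational entropy, and it reasoned that this would raise the free-energy barrier above the electronic one.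

The calculation locates a saddle point with a single imaginary frequency of 226i cm-1. The path has a single stage. C9-S5 makes up 48% of the stretching of the two forming and breaking bonds in the imaginary mode, and C3-O8 makes up 52% of the stretching of the two forming and breaking bonds in the imaginary mode.

The new bond has its end point in C9-S5 at 1.85 Å at the product end of the path. The optimised saddle point has C9-S5 at 2.58 Å at the transition state. The forecast of 2.45 Å for C9-S5 is 0.13 Å shorter than the calculated value and counts as a hit.

The breaking bond starts from C3-O8 at 1.43 Å at the reactant end of the path. The same saddle point shows C3-O8 at 1.94 Å at the transition state. The forecast of 2.05 Å for C3-O8 is 0.11 Å longer than the calculated value and counts as a hit.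

How far have the bonds come? The bond orders are of Wiberg's kind, in the IAO basis and the charges are IAO charges, at B3LYP-D3(BJ)/def2-SVP. The two bonds in play stand at a bond order of 0.24 for C9-S5 at the transition state and a bond order of 0.44 for C3-O8. Elsewhere in the ring the saddle point has a bond order of 1.31 for C1-C3, a bond order of 1.14 for O8-S5 and a bond order of 2.53 for C9-C1. The sulfur atom starts as S5 with a charge of 0.33 e at the reactant end of the path and reaches S5 with a charge of 0.62 e at the transition state. Its oxygen neighbour pairs O8 with a charge of -0.50 e at the reactant end of the path with O8 with a charge of -0.64 e at the transition state. C9-S5 has made 30% of its change in bond order, and C3-O8 has made 54% of its change in bond order. C3-O8 is further along than C9-S5 at the transition state. On average the two forming and breaking bonds stand at 42% of their change in bond order at the transition state. The blind forecast that the transition state would be early does not hold: this is a central transition state.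

Energies come next. What follows is free energy (harmonic, 1 atm) at ωB97M-V/def2-TZVP on geometries from B3LYP-D3(BJ)/def2-SVP in the gas phase, with each barrier counted from the minimum at the reactant end of the path, wherever nothing else is named. The balance of the whole step is a -6.6 kcal/mol reaction energy at ωB97M-V/def2-TZVP//B3LYP-D3(BJ)/def2-SVP in the gas phase, in free energy (harmonic, 1 atm), between the minima at the two ends of the path.

A continuum medium can be tried on the saddle point as well. Going from the gas phase to the SMD (solvation model based on density) continuum model of acetonitrile at B3LYP-D3(BJ)/def2-SVP, in electronic energy, moves the barrier, counted from the reactant at its lowest located minimum, by 0.8 kcal/mol: the two values count as about the same. The other end of the range of media gives a parallel entry: going from the gas phase to the SMD (solvation model based on density) continuum model of toluene at B3LYP-D3(BJ)/def2-SVP, in electronic energy, moves the barrier, counted from the reactant at its lowest located minimum, by 0.6 kcal/mol: the two values count as about the same.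

The last question is how high the climb is. With the saddle point and the minima on both sides kept as optimised at B3LYP-D3(BJ)/def2-SVP, the barrier in free energy (harmonic, 1 atm) above the minimum at the reactant end of the path in the gas phase comes to 17.3 kcal/mol at B3LYP-D3(BJ)/def2-SVP, 15.9 kcal/mol at B3LYP-D3(BJ)/6-31G(d), 26.3 kcal/mol at M06-2X/6-31G(d), 19.5 kcal/mol at PBE0-D3(BJ)/def2-SVP and 20.8 kcal/mol at ωB97M-V/def2-TZVP. The blind forecast of 19.0 kcal/mol for the barrier in free energy (harmonic, 1 atm) above the minimum at the reactant end of the path at ωB97M-V/def2-TZVP//B3LYP-D3(BJ)/def2-SVP in the gas phase lies 1.8 kcal/mol under the calculated value and counts as a hit.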